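`C/[N:8]=[CH:4]/[C:7](C(F)(F)F)=[N+:3]=[N-:6]`

N8-N6, N8-C4 and C4-C7: which of these has to be made and which has to be broken in `C/[N:8]=[CH:4]/[C:7](C(F)(F)F)=[N+:3]=[N-:6]>>C[n:8]1[cH:4][c:7](C(F)(F)F)[n:3][n:6]1`?

The step drawn here, read from left to right, is a ring closure of an alpha-diazoimine to a 1,2,3-triazole.

What does the reactant look like? It is an open chain of five atoms in the order N8, C4, C7, N3, N6. N8 carries a methyl group and is joined to C4 by a double bond. C4 carries one hydrogen and is joined to C7 by a single bond. C7 carries the trifluoromethyl group and is doubly bonded to N3, which is doubly bonded in turn to the terminal N6. The formal charges are plus on N3 and minus on N6.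

What does the product look like? It is a five-membered ring with five ring atoms, three of them nitrogen, and it has no formal charges.

Which bonds are new, and which are gone? N8-N6 forms, and this new bond closes the ring. The drawing shows no bond that breaks. With the ring written in alternating single and double bonds, N8-C4 drops to a single bond and C4-C7 rises to a double bond.

What sits at the two ends of the new bond? N8 brings its methyl group, and N6 brings no substituent.

One set of geometries, optimised at B3LYP-D3(BJ)/def2-SVP, serves both levels; each reaction energy is taken between the reactant and the product, each at its lowest located minimum; electronic energies in the gas phase are used throughout.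

At B3LYP-D3(BJ)/def2-SVP this step's reaction energy is -23.7 kcal/mol; at ωB97M-V/def2-TZVP it is -27.6 kcal/mol; the shift is -3.9 kcal/mol.

For this class (92 counted steps), the shift has its median at -4.5 kcal/mol; -5.7 kcal/mol to -3.9 kcal/mol holds eight of ten; this step is among those counted and lies at the upper end of that span.

Given a further step of the class, take 4.5 kcal/mol off the value at B3LYP-D3(BJ)/def2-SVP, and the result estimates its reaction energy at ωB97M-V/def2-TZVP, usually to within 1.2 kcal/mol, that span's farthest reach from its median; that margin is on the change of level alone.

On this step: -23.7 kcal/mol less 4.5 kcal/mol gives -28.2 kcal/mol; the calculation at ωB97M-V/def2-TZVP has -27.6 kcal/mol, a gap of 0.6 kcal/mol, inside the margin.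

How often such an estimate holds was counted on some computed cases of the class; for further cases it may hold less often.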